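Which bonds have to be made and broken, named by their atoms, in `Clc1ccc([CH:8]=[N+:5]=[N-:6])cc1.C[C:1]#[C:7]C=O>>C[C:1]1=[C:7](C=O)[N:6]=[N:5][C@@H:8]1c1ccc(Cl)cc1`? The step drawn here, read from left to right, is a 1,3-dipolar cycloaddition of a diazo compound to an alkyne.

C8-C1 forms and N6-C7 forms. No drawn bond breaks.

What does each molecule bring to these bonds? The diazo compound is an open chain of C8, N5 and N6, with double bonds drawn from C8 to N5 and from N5 to N6. N5 bears a formal positive charge and N6 a formal negative one. C8 carries one hydrogen and a para-chlorophenyl group. The other molecule is an alkyne with the triple bond C1-C7; C1 bears a methyl group and C7 an aldehyde group.

Which end joins which? C8, the carbon end of the diazo chain, joins C1, the alkyne carbon with the methyl group. N6, the nitrogen end, joins C7, the alkyne carbon with the aldehyde group.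

What happens to the multiple bonds already present? C8-N5 drops to a single bond. C1-C7 drops to a double bond.

What does the product look like? C1, C7, N6, N5 and C8 make up a five-membered ring, and the formal charges of N5 and N6 are gone. C8 is now a saturated ring carbon and a stereocentre, drawn with one configuration.

One level serves throughout, B3LYP-D3(BJ)/def2-SVP, and the energies are electronic; each barrier stands above the separated molecules; the geometries are those optimised in the gas phase, and a solvent model enters by single-point energies on them. This step has a barrier of 10.0 kcal/mol in the gas phase and one of 9.9 kcal/mol in a conductor-like polarizable continuum model of toluene; that makes a shift of -0.1 kcal/mol. Taking the 739 counted steps of the class together, a median shift of +1.0 kcal/mol is found, and a span of +0.1 kcal/mol to +1.7 kcal/mol for eight of ten; this step, itself counted, lies below that span. When a further step of the class is taken up, the class's rule gives that step's barrier in the conductor-like model of toluene as the one in the gas phase plus 1.0 kcal/mol, in most cases within 0.9 kcal/mol, the farthest that the span runs from its median; the margin is as wide as the shift scatters in the class and says nothing of a model's accuracy; with 0.9 kcal/mol of margin on 1.0 kcal/mol, eight cases of ten share the sign of the shift, while its size runs from +0.1 kcal/mol to +1.7 kcal/mol: which way is settled, how far is not. With this step's own numbers the rule reads 10.0 kcal/mol plus 1.0 kcal/mol, or 11.0 kcal/mol, and the calculation in the conductor-like model of toluene has 9.9 kcal/mol; the two lie 1.1 kcal/mol apart, outside the margin; without the 1.0 kcal/mol of the rule the gap is 0.1 kcal/mol, the smaller of the two: here the 1.0 kcal/mol takes the estimate further off.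

How often such an estimate holds was counted on some computed cases of the class; for further cases it may hold less often.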